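`C[C:6](C)=[N+:4](c1cccc(Cl)c1)[BH3-:7]>>C[CH:6](C)[N:4](c1cccc(Cl)c1)[BH2:7]`

`C[C:6](C)=[N+:4](C1CC1)[BH3-:7]>>C[CH:6](C)[N:4](C1CC1)[BH2:7]`

Each of the two reactions drawn here, read from left to right, is a hydride shift from boron to carbon in the Lewis adduct of a borane and an imine.

The single change between the two structures is the group on N4: a 3-chlorophenyl group in the 3-chlorophenyl member, a cyclopropyl group in the cyclopropyl member. The 3-chlorophenyl group is a six-membered benzene ring bound through one ring carbon, with a chlorine atom meta to that carbon; the cyclopropyl group is a three-membered carbon ring, also bound through one ring carbon. The rest of the drawing is common to both. In each reactant, N4 carries a formal positive charge, is bonded to B7 and is doubly bonded to C6, which bears two methyl groups. B7 carries a formal negative charge and three hydrogens, among them H7. In each reaction B7-H7 breaks, H7-C6 forms, and C6-N4 drops to a single bond. The varied group stands on N4, an end of C6-N4 and the atom between B7 and C6, one bond away from each of them. Each product is a neutral aminoborane: N4 bears the varied group, an isopropyl group whose central carbon is C6, and B7 with its two remaining hydrogens.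

The kind of energy and the medium stay the same throughout: electronic energy, in the gas phase; for either member a barrier is the height above the reactant at its lowest located minimum; at 1.0 kcal/mol or less a gap counts as too close to call; each structure is the one optimised at B3LYP-D3(BJ)/def2-SVP, whatever the level of its energy. At M06-2X/def2-TZVP one finds a barrier of 24.7 kcal/mol for the 3-chlorophenyl member and of 24.2 kcal/mol for the cyclopropyl member: 0.5 kcal/mol apart, and so too close to call. At ωB97M-V/def2-TZVP the barrier is 25.2 kcal/mol for the 3-chlorophenyl member and 23.8 kcal/mol for the cyclopropyl member; between the two lies a gap of 1.4 kcal/mol, the cyclopropyl member being the lower. Between M06-2X/def2-TZVP and ωB97M-V/def2-TZVP the two barriers move by +0.5 kcal/mol (the 3-chlorophenyl member) and -0.4 kcal/mol (the cyclopropyl member); the gap, the cyclopropyl member's barrier less the 3-chlorophenyl member's, goes from -0.5 kcal/mol to -1.4 kcal/mol: a move of 0.9 kcal/mol. Among 115 counted pairs that 80 reactions of the class form, a barrier's move has a median size of 0.5 kcal/mol, a gap's move one of 0.4 kcal/mol, and eight of ten gaps move by no more than 0.8 kcal/mol; among the 73 pairs with a called gap at M06-2X/def2-TZVP the order is the same at ωB97M-V/def2-TZVP for 70, the other way round for none and too close to call for 3; this pair is among those counted. If a further pair of this class is in question, the gap at M06-2X/def2-TZVP stands for the gap at ωB97M-V/def2-TZVP, give or take 0.8 kcal/mol in eight cases of ten; against a gap's 0.4 kcal/mol, a barrier's own median move is 0.5 kcal/mol: more, but not twice as much; none of these numbers says how accurate either level is. For this pair the gap's move is 0.9 kcal/mol: beyond the 0.8 kcal/mol that covers eight cases of ten; and an order that cannot be called at M06-2X/def2-TZVP is called at ωB97M-V/def2-TZVP: the lower barrier is the cyclopropyl member's.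

How often such an estimate holds was counted on some computed cases of the class; for further cases it may hold less often.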